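The reaction as drawn is `[CH:6]#[C:8][C@H]1O[C@@H](n2cc(c([nH]c2=O)=O)C)C[C@@H]1O.C1CC(CCC1)[N:5]=[N+:4]=[N-:3]>>[C@@H]1(O[C@H](C[C@@H]1O)n1cc(C)c(=O)[nH]c1=O)[c:8]1[cH:6][n:5](C2CCCCC2)[n:4][n:3]1`. On the left stands the substrate, a five-membered sugar ring that carries a hydroxyl group, a base and an alkyne. C6 is the terminal alkyne carbon and bears the hydrogen. C8 is the internal alkyne carbon, joined to the ring carbon that also bonds to the ring oxygen. In the cyclohexyl azide, N5 bears the cyclohexyl ring, N4 is the central nitrogen and N3 is the end nitrogen. Two bonds form: C6-N5 and C8-N3. The product carries a five-membered triazole ring between the sugar ring and the cyclohexyl ring. This is a cycloaddition of an azide to a terminal alkyne that gives the 1,4-triazole.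

The forecaster saw the drawings, the changing bonds, the method and the questions, but no number. The forecaster reasoned that the cost of the step should lie mainly in distorting both partners, above all in bending the azide. It thought that the product ring would be unable to repay this cost at the saddle point. The cyclohexyl group was expected to act as a mild donor. The oxygen-bearing ring carbon next to C8 should withdraw inductively and lower the alkyne's acceptor orbital slightly. That should trim the barrier a little compared with a plain alkyl alkyne. Dispersion between the partners should take a little more off the energy. Contact with the hydroxyl group or the base might add to this. The forecaster expected the two forming bonds to differ modestly in length. The forecaster reasoned that the open terminal carbon C6 should approach N5 more closely. It reasoned that the ring on C8 should keep N3 at a greater distance.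

The neural network potential OrbMol v2 yielded both geometries and energies. The potential was built to copy ωB97M-V with def2-TZVPD. A small network taught on like steps at the potential's target DFT level corrected both geometries and energies. Throughout, the zero is the separated molecules, with gas-phase electronic energy. This step has a 16.2 kcal/mol barrier. On its height, the blind guess of 20.5 kcal/mol for the barrier ended up 4.3 kcal/mol too high. The overall balance of the step is an energy change of -81.6 kcal/mol between the separate, relaxed molecules of both sides. The barrier rests on one initial conformer.

In the product the triazole shows C6-N5 at 1.35 Å at the product end and a C8-N3 distance of 1.36 Å at the product end. GFN2-xTB supplied both the charges and the Wiberg bond orders. The two forming contacts carry a bond order of 0.24 for C6-N5 at the saddle point and a bond order of 0.25 for C8-N3. The alkyne link shows a bond order of 2.60 for C6-C8. Within the azide the computation shows a bond order of 1.49 for N5-N4 and a bond order of 2.07 for N4-N3.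

The computed saddle point shows a C6-N5 distance of 2.16 Å in the transition state. The guess of 2.11 Å for C6-N5 came out 0.05 Å too short. The other contact stands at a C8-N3 distance of 2.16 Å at the saddle. For this bond, the guess of 2.24 Å for C8-N3 was 0.08 Å too long.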